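What happens to the atoms in this step: `CS[C:10]1=[C:5](C)[C@H:2]2[CH:9]=[CH:1][C@@H:3]1[C:8](=O)[O:4]2>>O=[C:8]=[O:4].CS[c:10]1[cH:3][cH:1][cH:9][cH:2][c:5]1C`?

Start with what stands on and next to the reacting atoms, as drawn. C3 and C2 are the two bridgeheads of the bicycle, and each carries one hydrogen. C3 bears the carbonyl carbon C8 and is bonded to C10, which holds a methylsulfanyl group. C2 bears the ring oxygen O4 and is bonded to C5, which holds a methyl group. As drawn, from left to right, this step is a retro-Diels-Alder loss of carbon dioxide from the bicyclic adduct of a 2-pyrone and an alkyne.

The reactant `CS[C:10]1=[C:5](C)[C@H:2]2[CH:9]=[CH:1][C@@H:3]1[C:8](=O)[O:4]2` has a six-membered carbon ring of C10, C5, C2, C9, C1 and C3, with double bonds at C10-C5 and C1-C9, and an ester bridge of C8 and O4 spans C3 and C2. On the product side stand two molecules: carbon dioxide `O=[C:8]=[O:4]`, made of C8, O4 and the carbonyl oxygen, and `CS[c:10]1[cH:3][cH:1][cH:9][cH:2][c:5]1C`, a benzene ring with the methylsulfanyl group on C10 and the methyl group on the neighbouring C5. Two bonds break, C3-C8 and C2-O4, and no pair of atoms that were apart becomes bonded. O4-C8 rises to a double bond. C3-C1, C3-C10, C9-C2 and C2-C5, single in the reactant, gain double-bond character as bonds of the benzene ring. C1-C9 and C10-C5, double in the reactant, are bonds of that same ring in the product.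

By reaction energy is meant the difference between the separate, relaxed molecules of the two sides; the geometries come from B3LYP-D3(BJ)/def2-SVP and stay the same at both levels; the comparison is of electronic energies in the gas phase. This step's reaction energy is -45.6 kcal/mol at B3LYP-D3(BJ)/def2-SVP and -50.6 kcal/mol at B3LYP-D3(BJ)/def2-TZVP: the reaction energy shifts by -5.0 kcal/mol. Over 367 counted steps of this class, the median shift is -5.2 kcal/mol and eight of ten fall between -6.1 kcal/mol and -4.8 kcal/mol; this step is among those counted and lies inside that span. Given a further step of the class, the estimate of the reaction energy at B3LYP-D3(BJ)/def2-TZVP is the value at B3LYP-D3(BJ)/def2-SVP less 5.2 kcal/mol, give or take 0.9 kcal/mol, that span's farthest reach from its median; the margin is on the shift between the two levels alone, not on how accurate either level is. For this step the rule yields -45.6 kcal/mol less 5.2 kcal/mol, that is -50.8 kcal/mol; the calculation at B3LYP-D3(BJ)/def2-TZVP has -50.6 kcal/mol; the difference, 0.2 kcal/mol, is inside the margin. With the geometries unchanged, a better level, ωB97M-V/def2-TZVP, gives this step a reaction energy of -42.1 kcal/mol.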